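Take this step, `C[Si](C)(C)/[CH:8]=[CH:2]/[CH2:5][S:3][C:6]#[N:9]>>C[Si](C)(C)[C@@H:8]([CH:2]=[CH2:5])[N:9]=[C:6]=[S:3]`: which bonds have to change, and how high is its barrier?

The bond N9-C8 has to be made and the bond S3-C5 has to be broken. The step drawn here, read from left to right, is a [3,3]-sigmatropic rearrangement of an allylic cyanate or thiocyanate to an isocyanate or isothiocyanate.

Let us read the left side with those two bonds in view. The reactant is an open chain. At one end stands a trimethylsilyl group, bonded through silicon to C8. C8 carries one hydrogen and is joined to C2 by a double bond. That double bond is drawn trans, with the trimethylsilyl group and C5 on opposite sides of it. C2 also carries one hydrogen. C5 is a methylene carbon between C2 and the sulfur atom S3. S3 bears the cyano group, whose carbon is C6 and whose nitrogen is N9, so the chain ends in a triple bond between C6 and N9. Counted along the chain, the reacting atoms run C8, C2, C5, S3, C6, N9. At the saddle point these reacting atoms form a ring of six atoms.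

Four further bonds change their order in the same step. C2-C8 drops to a single bond. C5-C2 rises to a double bond. N9-C6 goes from a triple bond to a double bond. C6-S3 rises to a double bond.

The new bond places the isothiocyanate group on C8, which now bears its hydrogen, the trimethylsilyl group, N9 and the vinyl group made of C2 and C5, and is drawn as a stereocentre. S3 now ends the chain, bonded to C6 alone.

Barriers from the reactant at its lowest located minimum, in electronic energy, in the gas phase, on geometries optimised at B3LYP-D3(BJ)/def2-SVP. The barrier of this step: 16.2 kcal/mol at B3LYP-D3(BJ)/def2-SVP; 17.8 kcal/mol at B3LYP-D3(BJ)/def2-TZVP; the move, +1.6 kcal/mol. That move has a median of -2.1 kcal/mol in its class (165 steps computed alike) and runs from -2.6 kcal/mol to -0.8 kcal/mol in eight of ten: this step lies over the upper end of that span. For a next step of this class computed alike: add the class's median to the barrier at B3LYP-D3(BJ)/def2-SVP and allow for 1.3 kcal/mol: so near the sum came to the barrier at B3LYP-D3(BJ)/def2-TZVP in eight of ten or more of these steps. On this step itself 16.2 kcal/mol with the median added gives 14.1 kcal/mol, 3.7 kcal/mol from the 17.8 kcal/mol at B3LYP-D3(BJ)/def2-TZVP: outside that allowance. For steps of this kind the more reliable ωB97M-V/def2-TZVP puts the barrier about 7 kcal/mol higher than B3LYP-D3(BJ)/def2-TZVP does, which would make it about 25 kcal/mol for this step.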